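Question: for the step drawn below, what barrier and what reaction energy does each level of theory give on the structures optimised at B3LYP-D3(BJ)/def2-SVP?

The ring in which the bonds change, at the saddle point of `C/[N+:9]([O-:4])=[CH:8]/c1cccc(C#N)c1.CC(=O)[C:3]#[CH:6]>>CC(=O)[C:3]1=[CH:6][C@@H:8](c2cccc(C#N)c2)[N:9](C)[O:4]1`, is a ring of five reacting atoms: C8, N9, O4, C3 and C6. The step drawn here, read from left to right, is a 1,3-dipolar cycloaddition of a nitrone to an alkyne.

In the nitrone, C8 and N9 are joined by a double bond. N9 carries a formal positive charge and a methyl group, and O4, bonded to N9, carries a formal negative charge. C8 holds one hydrogen and a benzene ring with a cyano group in the meta position. In the alkyne, C3 and C6 are joined by a triple bond; C6 holds one hydrogen and C3 holds an acetyl group. Two bonds form across the arrow: C8-C6 joins the nitrone carbon to the end of the triple bond that holds hydrogen, and O4-C3 joins the nitrone oxygen to the end that holds the acetyl group. C8-N9 drops to a single bond. C6-C3, a triple bond on the left, is a double bond in the product. Neither formal charge remains on the right.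

The saddle point and the minima on both sides were optimised at B3LYP-D3(BJ)/def2-SVP in the gas phase, and every other level below is a single point on those structures. How high does the saddle point stand above the two separated reactants, and what energy separates the product from them? Energies are given in electronic energy at B3LYP-D3(BJ)/def2-SVP in the gas phase and a barrier is counted from the separated molecules, unless something else is named. For the geometry's own level, the calculation finds a barrier that comes to 6.8 kcal/mol in electronic energy above the separated molecules at B3LYP-D3(BJ)/def2-SVP in the gas phase. The step as a whole comes with a -47.6 kcal/mol reaction energy in electronic energy between the separate, relaxed molecules of the two sides at B3LYP-D3(BJ)/def2-SVP in the gas phase.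

What happens when the basis set alone is exchanged and the functional stays? This single point yields a barrier that comes to 5.8 kcal/mol in electronic energy above the separated molecules at B3LYP-D3(BJ)/6-31G(d)//B3LYP-D3(BJ)/def2-SVP in the gas phase. For the two ends of the step it has a -48.7 kcal/mol reaction energy in electronic energy between the separate, relaxed molecules of the two sides at B3LYP-D3(BJ)/6-31G(d)//B3LYP-D3(BJ)/def2-SVP in the gas phase. Going from B3LYP-D3(BJ)/def2-SVP to B3LYP-D3(BJ)/6-31G(d)//B3LYP-D3(BJ)/def2-SVP, in electronic energy in the gas phase, moves the barrier, counted from the separated molecules, by 1.0 kcal/mol: the two values count as about the same.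

The two remaining levels differ from the geometry's own level in functional and in basis set alike. What do they give, taken one functional after the other? The next single point yields a barrier that comes to 9.1 kcal/mol in electronic energy above the separated molecules at PBE0-D3(BJ)/def2-TZVP//B3LYP-D3(BJ)/def2-SVP in the gas phase. Its value for the whole step is a -49.0 kcal/mol reaction energy in electronic energy between the separate, relaxed molecules of the two sides at PBE0-D3(BJ)/def2-TZVP//B3LYP-D3(BJ)/def2-SVP in the gas phase. Going from B3LYP-D3(BJ)/def2-SVP to PBE0-D3(BJ)/def2-TZVP//B3LYP-D3(BJ)/def2-SVP, in electronic energy in the gas phase, raises the barrier, counted from the separated molecules, by 2.3 kcal/mol.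

The last single point yields a barrier that comes to 13.5 kcal/mol in electronic energy above the separated molecules at M06-2X/def2-TZVP//B3LYP-D3(BJ)/def2-SVP in the gas phase. For the whole step it has a -46.1 kcal/mol reaction energy in electronic energy between the separate, relaxed molecules of the two sides at M06-2X/def2-TZVP//B3LYP-D3(BJ)/def2-SVP in the gas phase. Going from B3LYP-D3(BJ)/def2-SVP to M06-2X/def2-TZVP//B3LYP-D3(BJ)/def2-SVP, in electronic energy in the gas phase, raises the barrier, counted from the separated molecules, by 6.7 kcal/mol.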